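One bond has to be made and two have to be broken in `C[S@@:1](=[O:8])[CH2:5][CH2:9]C=O>>C[S:1][OH:8].O=C[CH:9]=[CH2:5]`: H9-O8 forms, and H9-C9 and C5-S1 break. As drawn, from left to right, this step is a sulfoxide syn elimination. The reactant is `C[S@@:1](=[O:8])[CH2:5][CH2:9]C=O`, a chain of three carbons with an aldehyde group at one end and a methyl sulfoxide at the other. As drawn, the sulfur S1 carries three groups, the methyl group, the oxygen O8 and the methylene carbon C5, and its configuration is defined. C5 bears two hydrogens and is bonded to S1 and to C9. C9 is the next methylene group along the chain: it bears H9 and a second hydrogen, and it is bonded directly to the aldehyde carbon. The oxygen O8 is bonded to S1 alone in the reactant, and it is the atom that takes up H9. H9 starts on the carbon next to the aldehyde group, and C5 is the carbon that parts from sulfur. The methyl group on sulfur and the aldehyde group stay attached as drawn. The one molecule splits into two. C9-C5 rises to a double bond, and S1-O8 drops to a single bond. That new double bond stands in `[CH2:5]=[CH:9]C=O`, where C9 now bears one hydrogen and the aldehyde group, and C5 ends the chain as a methylene group. The other product is `C[S:1][OH:8]`, in which S1 keeps its methyl group and O8 now bears the former H9. The geometries come from B3LYP-D3(BJ)/def2-SVP; the barriers, electronic energies in the gas phase, count from the reactant at its lowest located minimum. The barrier of this step: 14.1 kcal/mol at B3LYP/def2-SVP; 13.7 kcal/mol at B3LYP-D3(BJ)/def2-SVP; the move, -0.4 kcal/mol. Over 62 steps of the class, computed alike, that change has a median of +0.7 kcal/mol; its middle eight tenths run from -0.3 kcal/mol to +1.4 kcal/mol: this step lies under the lower end of that span. What to allow for on a next step of this class computed alike: 1.0 kcal/mol around the barrier at B3LYP/def2-SVP with the class's median added, as in eight of ten or more of these steps. On this step itself 14.1 kcal/mol with the median added gives 14.8 kcal/mol, 1.1 kcal/mol from the 13.7 kcal/mol at B3LYP-D3(BJ)/def2-SVP: outside that allowance; without the median added the miss is 0.4 kcal/mol; this step is one of the 62 steps counted. Oxidised sulfur needs a larger basis than def2-SVP. On the same geometries the more reliable ωB97M-V/def2-TZVP gives this step a barrier of 22.2 kcal/mol.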